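Seeing `FC(F)(F)c1ccc(cc1)[C@@H]1[C@H](C(F)(CC[N:9]1C)F)CC(=O)O.C(=O)([CH2:6][Cl:3])NC>>CNC(=O)[CH2:6][N@+:9]1(C)CCC(F)(F)[C@H](CC(=O)O)[C@H]1c1ccc(C(F)(F)F)cc1.[Cl-:3]`, the forecaster thought of the charge separation that nothing around the pair would screen, and it expected a high barrier.

What happens here is a substitution of halide by a tertiary amine.

Reading the drawing: N9 is a ring nitrogen of the substrate and bears a methyl group. One ring neighbour of N9 carries the trifluoromethyl-substituted aryl group. The same ring also holds a difluoro carbon and a carbon with the acid side chain. C6 is the methylene carbon of the chloroacetamide, bonded to Cl3 and to the amide carbonyl carbon. N9-C6 forms and C6-Cl3 breaks. In the product N9 has four bonds and a positive charge, and chloride stands apart as the ion.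

The forecaster reasoned that the amide carbonyl next to C6 would activate that carbon and lower the cost. It expected the amide hydrogen to lean toward the departing chloride, and it thought the acid hydroxyl might reach there too. The forecaster thought the difluoro group and the electron-poor aryl ring would weaken the lone pair on N9. It also expected the aryl-bearing carbon beside N9 to make the attack harder. The forecaster assumed that bringing two molecules together would add an entropy penalty, and it reasoned that attractive contacts would repay only part of it. The forecaster weighed these effects against each other to reach one figure for the barrier. The forecaster reasoned that the need to build charge on chlorine would stretch C6-Cl3 well beyond its normal length. It thought the surroundings of N9 would keep the forming N9-C6 bond fairly long.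

Now the calculation. The origin of the geometries and energies is OrbMol v2 (a neural network potential). The zero is the isolated molecules, in gas-phase free energy (298 K and 1 atm, low modes treated after Grimme), unless noted.

Computed, this step has a 37.8 kcal/mol barrier. The blind guess of 29.0 kcal/mol for the barrier was 8.8 kcal/mol too low. The path started from a single initial conformer.

Now the breaking bond: the computation returns C6-Cl3 of length 1.79 Å at the reactant end. Next comes C6-Cl3 at 2.35 Å at the saddle. The guess of 2.38 Å for C6-Cl3 proved 0.03 Å too long.

The charges and the Wiberg bond orders were taken from GFN2-xTB. How far have the two bonds changed? The computed structure shows an N9-C6 bond order of 0.37 at the saddle beside a C6-Cl3 bond order of 0.49. The attack geometry comes with an angle N9-C6-Cl3 of 165° at the saddle point.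

The product has N9-C6 of length 1.51 Å in the path's last minimum. Turning back to the forming bond, the computed structure has N9-C6 measuring 2.00 Å at the transition state. The guess of 2.00 Å for N9-C6 turned out right to the printed digit. The potential approximates ωB97M-V with def2-TZVPD.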